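A: Two bonds change in `CC([N:7](CCN(c1nc(cc(c1)C)C)C(N(C)C)=O)C(C)C)C.[CH3:3][Br:4]>>N(C(N(c1nc(cc(c1)C)C)CC[N+:7](C(C)C)(C(C)C)[CH3:3])=O)(C)C.[Br-:4]`: N7-C3 forms and C3-Br4 breaks.

B: N7 carries two isopropyl groups and a two-carbon chain to the ring-bound urea nitrogen. In the product N7 bears a formal positive charge and Br4 is a bromide ion. What class of step is this?

A: The change drawn is a displacement of halide from an alkyl halide by a tertiary amine.

B: How high is the barrier of this one saddle point? In which kind of energy, and counted from where?

A: Throughout, gas-phase electronic energy is meant, counted from the separate molecules, except where stated. The origin of energies and structures is a neural network potential named OrbMol v2.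

B: What is the figure for the saddle point, then?

A: The computation returns a barrier that comes to 21.2 kcal/mol in electronic energy above the isolated molecules. The path began from one initial conformer.

B: That is bare electronic energy. What happens to it when we turn to free energy?

A: The barrier measured from the isolated molecules climbs by 14.5 kcal/mol once free energy (Grimme's treatment of low modes, 1 atm and 298 K) replaces electronic energy. The same saddle point then carries a barrier that comes to 35.7 kcal/mol in free energy above the separated molecules.

B: What does that treatment of the low modes actually do?

A: It places each vibration's entropy between that of a harmonic oscillator and that of a free rotor, with the softer vibrations lying nearer the rotor, while zero-point energy and enthalpy remain harmonic.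

B: Now the zero. With two partners, where else can a count begin?

A: At the minimum that the two partners share on the reactant side. Counting from the partners' complex instead of the separate molecules puts 3.4 kcal/mol on the electronic barrier.

B: What does the saddle point show from there?

A: It shows a barrier that comes to 24.6 kcal/mol in electronic energy above the complex of both partners.

B: And in free energy?

A: There it shows a barrier that comes to 27.3 kcal/mol in free energy above the partners' complex. The potential was fitted to ωB97M-V in def2-TZVPD.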